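`C=C/[CH:5]=[N+:3](/C)[O-:8].CO/[CH:4]=[CH:7]/C`

Groups first. C5 carries a vinyl group and N3 carries a methyl group, with N3 formally positive and O8 formally negative. C4 carries a methoxy group and C7 carries a methyl group. I write the step out: `C=C/[CH:5]=[N+:3](/C)[O-:8].CO/[CH:4]=[CH:7]/C>>C=C[C@H:5]1[N:3](C)[O:8][C@@H:7](C)[C@@H:4]1OC`. C5-C4 forms and O8-C7 forms, so a five-membered ring closes. C5-N3 and C4-C7 each drop to a single bond.

The step drawn here, read from left to right, is a 1,3-dipolar cycloaddition of a nitrone to an alkene.

Now the forecast from the structures. The forecaster reasoned that the two new bonds form together, which should ease the climb. It expected the vinyl group to make the nitrone a better acceptor. It expected the methoxy group to make the alkene electron rich. That bias should pair C5 with C7 and O8 with C4. The forecaster reasoned that the drawn pairing goes against this bias. It expected that mismatch to raise the barrier. The forecaster judged that two new sigma bonds should outweigh the two lost pi bonds and the lost nitrogen-oxygen double-bond character. It expected a downhill step, tempered by the lost vinyl conjugation and the weak nitrogen-oxygen single bond.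

I need a convention next. The level is ωB97M-V/def2-TZVP//B3LYP-D3(BJ)/def2-SVP in the gas phase, the energies are given in electronic energy and a barrier is counted from the separated molecules, unless something else is named.

The calculation gives an 18.4 kcal/mol barrier at ωB97M-V/def2-TZVP//B3LYP-D3(BJ)/def2-SVP in the gas phase, in electronic energy, above the separated molecules. The blind forecast of 18.0 kcal/mol for the barrier in electronic energy above the separated molecules at ωB97M-V/def2-TZVP//B3LYP-D3(BJ)/def2-SVP in the gas phase lies 0.4 kcal/mol under the calculated value and counts as a hit.

I move to the other kinds of energy. Adding zero-point energy, I get a 19.1 kcal/mol barrier at ωB97M-V/def2-TZVP//B3LYP-D3(BJ)/def2-SVP in the gas phase, in electronic energy with zero-point energy, above the separated molecules. Enthalpy brings an 18.5 kcal/mol barrier at ωB97M-V/def2-TZVP//B3LYP-D3(BJ)/def2-SVP in the gas phase, in enthalpy, above the separated molecules. Free energy brings a 32.3 kcal/mol barrier at ωB97M-V/def2-TZVP//B3LYP-D3(BJ)/def2-SVP in the gas phase, in free energy (harmonic, 1 atm), above the separated molecules. Treating the low modes after Grimme, I reach a 32.7 kcal/mol barrier at ωB97M-V/def2-TZVP//B3LYP-D3(BJ)/def2-SVP in the gas phase, in free energy (low modes after Grimme, 1 atm), above the separated molecules.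

The standard state of a free energy names the fixed concentration at which each dissolved species is counted. Taking that reference, I have a 30.4 kcal/mol barrier at ωB97M-V/def2-TZVP//B3LYP-D3(BJ)/def2-SVP in the gas phase, in free energy (harmonic, 1 M), above the separated molecules. Grimme's low modes on that same reference give a 30.8 kcal/mol barrier at ωB97M-V/def2-TZVP//B3LYP-D3(BJ)/def2-SVP in the gas phase, in free energy (low modes after Grimme, 1 M), above the separated molecules.

I keep the geometries and change the method. One set of structures, the saddle point and the minima on both sides as optimised at B3LYP-D3(BJ)/def2-SVP, gives a barrier in electronic energy above the separated molecules in the gas phase of 13.8 kcal/mol at B3LYP-D3(BJ)/def2-SVP, 23.0 kcal/mol at B3LYP/6-31G(d), 19.5 kcal/mol at B3LYP-D3(BJ)/def2-TZVP, 15.9 kcal/mol at ωB97X-D/def2-SVP and 18.4 kcal/mol at ωB97M-V/def2-TZVP. Going from B3LYP-D3(BJ)/def2-SVP to B3LYP/6-31G(d)//B3LYP-D3(BJ)/def2-SVP, in electronic energy in the gas phase, raises the barrier, counted from the separated molecules, by 9.2 kcal/mol. Going from B3LYP-D3(BJ)/def2-SVP to B3LYP-D3(BJ)/def2-TZVP//B3LYP-D3(BJ)/def2-SVP, in electronic energy in the gas phase, raises the barrier, counted from the separated molecules, by 5.7 kcal/mol. Going from B3LYP-D3(BJ)/def2-SVP to ωB97X-D/def2-SVP//B3LYP-D3(BJ)/def2-SVP, in electronic energy in the gas phase, raises the barrier, counted from the separated molecules, by 2.1 kcal/mol.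

Solvent comes last. The barrier, counted from the separated molecules, rises by 2.0 kcal/mol on the way from the gas phase into a conductor-like polarizable continuum model of toluene, at B3LYP-D3(BJ)/def2-SVP, in electronic energy. The barrier, counted from the separated molecules, rises by 2.5 kcal/mol on the way from the gas phase into the SMD (solvation model based on density) continuum model of toluene, at B3LYP-D3(BJ)/def2-SVP, in electronic energy. The barrier, counted from the separated molecules, rises by 3.6 kcal/mol on the way from the gas phase into a conductor-like polarizable continuum model of acetonitrile, at B3LYP-D3(BJ)/def2-SVP, in electronic energy. The barrier, counted from the separated molecules, rises by 3.5 kcal/mol on the way from the gas phase into the SMD (solvation model based on density) continuum model of acetonitrile, at B3LYP-D3(BJ)/def2-SVP, in electronic energy.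

Now the end of the path. The step has a reaction energy of -23.4 kcal/mol at ωB97M-V/def2-TZVP//B3LYP-D3(BJ)/def2-SVP in the gas phase, in electronic energy, between the minima at the two ends of the path. It also has a reaction energy of -14.0 kcal/mol at B3LYP-D3(BJ)/def2-SVP in the gas phase, in electronic energy, between the minima at the two ends of the path. I then note a reaction energy of -27.3 kcal/mol at ωB97M-V/def2-TZVP//B3LYP-D3(BJ)/def2-SVP in the gas phase, in electronic energy, between the separate, relaxed molecules of the two sides. The blind forecast of -28.0 kcal/mol for the reaction energy in electronic energy between the separate, relaxed molecules of the two sides at ωB97M-V/def2-TZVP//B3LYP-D3(BJ)/def2-SVP in the gas phase lies 0.7 kcal/mol under the calculated value and counts as a hit.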